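What does it cost to stitch these two molecules into one ring? I write the step out: `CS(=O)(=O)[N:5]=[N+:6]=[N-:8].CC[C:3](C=O)=[CH2:2]>>CC[C@:3]1(C=O)[N:8]=[N:6][N:5](S(C)(=O)=O)[CH2:2]1`. As drawn, from left to right, this step is a 1,3-dipolar cycloaddition of an azide to an alkene. Partner A is `CS(=O)(=O)[N:5]=[N+:6]=[N-:8]`, which bears N5, N6 and N8, and partner B is `[CH2:2]=[C:3](C=O)CC`, which bears C2 and C3.

I read the drawing now. N6 sits between N5 and N8. N5 carries the sulfur with its two oxygens and its methyl group. C2 is a bare methylene end. C3 carries the ethyl group and the carbonyl group. Two bonds have to form: N5-C2 and N8-C3. C2-C3 drops to a single bond. N5-N6 drops to a single bond. The product holds a five-membered ring. I leave three things open. How long are the new bonds at the transition state? How far has each one come? How does the path run?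

I take the lengths next. The optimised structure has lengths of 2.02 Å for N5-C2 and 2.30 Å for N8-C3 at the transition state. I set beside them an N5-C2 distance of 1.47 Å at the product end of the path and an N8-C3 distance of 1.51 Å. Now I turn to bond orders. The bond orders are of Wiberg's kind, in the IAO basis and the charges are IAO charges, at B3LYP-D3(BJ)/def2-SVP. N5-C2 has covered 41% of the way to its product bond order at the transition state, and N8-C3 has covered 29% of the way to its product bond order. I can place the saddle point now: this is an early transition state. On the course of the path, the path runs in one stage.

Now I ask for the price. Unless something else is named, barriers are counted from the complex of the two partners and given in electronic energy, in the gas phase, at ωB97M-V/def2-TZVP//B3LYP-D3(BJ)/def2-SVP. The calculation gives an 18.5 kcal/mol barrier above the complex of the two partners, in electronic energy at ωB97M-V/def2-TZVP//B3LYP-D3(BJ)/def2-SVP in the gas phase. Which partner pays for the bending? The electronic distortion energy of partner A at B3LYP-D3(BJ)/def2-SVP in the gas phase, 24.3 kcal/mol, is larger than that of partner B, 10.4 kcal/mol. I want the whole balance from the separated molecules as well. The 24.3 kcal/mol of electronic energy to distort partner A, the 10.4 kcal/mol of electronic energy to distort partner B and the electronic interaction energy of -23.5 kcal/mol between them add up to the barrier of 11.2 kcal/mol in electronic energy above the separated molecules at B3LYP-D3(BJ)/def2-SVP in the gas phase. One question remains: where does the step end? I land at a -25.8 kcal/mol reaction energy between the minima at the two ends of the path, in electronic energy at ωB97M-V/def2-TZVP//B3LYP-D3(BJ)/def2-SVP in the gas phase.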